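The question is which path the step `NC[N:5]=[O:3].C[CH:8](C)C>>C[C:8](C)(C)[N:5](CN)[OH:3]` takes and how high its barrier stands.

The nitrogen N5 carries an aminomethyl group and is double-bonded to the oxygen O3. The carbon C8 carries three methyl groups and the hydrogen H8. C8-N5 forms, H8-O3 forms, C8-H8 breaks, and N5-O3 drops to a single bond. In the transition state the reacting atoms C8, H8, O3 and N5 form a ring of four atoms.

From the structures one would expect the hydrogen to lead, since the four atoms could not all change in one synchronous motion. The forecaster reasoned that C8-H8 would be the weakest kind of alkane bond and that O3 would be the accepting end of the nitroso group. H8 should therefore move to O3 in an atom-like transfer, and C8-H8 should change before C8-N5. The forecaster pictured C8 as a radical centre and N5 with unpaired character once H8 had moved. These two centres would then close their bond in a distinct second stage, so the path should run in two stages. The forecaster judged that a strong bond on oxygen would replace the tertiary bond on carbon, and it reasoned that the transition state should be central. The forecaster reasoned that the barrier would be that of a homolytic abstraction by a weak acceptor.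

Now to the path itself. Unless something else is named, an energy here is an electronic energy at B3LYP-D3(BJ)/def2-SVP in the gas phase, and a barrier is counted from the complex of the two partners. Throughout, by bond order is meant the Wiberg bond order in the IAO basis.

Take the three bonds C8-N5, H8-O3 and C8-H8 at a point on the way up. 26% into the stretch of the path in which the bonds change, the electronic energy at B3LYP-D3(BJ)/def2-SVP in the gas phase stands at 19.1 kcal/mol above the complex of the two partners; C8-N5 is 2.58 Å long (bond order 0.09), H8-O3 is 2.12 Å long (0.01), C8-H8 is 1.10 Å long (0.74).

Where does the transition state lie? The transition state lies at 69% of the stretch of the path in which the bonds change. The blind forecast that the transition state would be central holds: judged by how far the bond changes have come, the transition state is central.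

How high does it stand? The calculation gives a barrier of 81.4 kcal/mol in electronic energy above the complex of the two partners at B3LYP-D3(BJ)/def2-SVP in the gas phase. Beside it stands a barrier of 85.5 kcal/mol in electronic energy above the complex of the two partners at ωB97M-V/def2-TZVP//B3LYP-D3(BJ)/def2-SVP in the gas phase. On the height of the saddle point, the blind forecast of 38.0 kcal/mol for the barrier in electronic energy above the complex of the two partners at B3LYP-D3(BJ)/def2-SVP in the gas phase was 43.4 kcal/mol too low.

Do the bonds change together or one after the other? C8-H8 is half changed at 60% of the stretch of the path in which the bonds change, C8-N5 is half changed at 71% of that stretch, and H8-O3 is half changed at 72% of that stretch. C8-H8 is further along than C8-N5 at the transition state, and at the transition state, H8-O3 is less advanced than C8-H8. As to the sequence, the blind forecast that C8-H8 would change before C8-N5 along the path has the numbers leaning in its favour: they put C8-H8 ahead, though not by enough on every measure for a firm call. The forecast that the path would run in two stages does not hold: the path has a single stage.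

Beyond the saddle point, look again at H8-O3 and C8-H8. 75% into the stretch of the path in which the bonds change, the electronic energy at B3LYP-D3(BJ)/def2-SVP in the gas phase stands at 68.4 kcal/mol above the complex of the two partners; C8-N5 is 2.16 Å long (bond order 0.62), H8-O3 is 1.09 Å long (0.59), C8-H8 is 1.80 Å long (0.04). At 75% of that stretch the path is not yet at its end: the energy there lies 86.4 kcal/mol above the minimum at the product end of the path. The step as a whole comes to a reaction energy of -18.0 kcal/mol in electronic energy between the minima at the two ends of the path at B3LYP-D3(BJ)/def2-SVP in the gas phase.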